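The groups on and next to the reacting atoms can be read off the reaction as drawn: `O=C(c1ccoc1)[N:7]=[S@:3](c1ccccc1)[CH2:4][CH3:9]>>[CH2:9]=[CH2:4].O=C(c1ccoc1)[NH:7][S:3]c1ccccc1`.

As drawn, from left to right, this step is a syn elimination of a sulfilimine over five centres, the nitrogen taking the beta hydrogen, giving an alkene and a sulfenamide.

What sits at the sulfur and the nitrogen of the reactant? S3 carries a phenyl ring, the C4 end of an ethyl group and a double bond to N7, and it is drawn as a stereocentre. N7 carries a carbonyl carbon. That carbonyl carbon bears a furan ring, attached through a ring carbon with no bond to the ring oxygen.

What sits on the two carbons of the ethyl group? C4 is the methylene end, bonded to S3. C9 is the methyl end, and H9 is one of its three hydrogens.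

Which bonds are new on the product side, and which are gone? H9-N7 forms and H9-C9 breaks: H9 passes from C9 to N7. C4-S3 breaks, which separates the two carbons from the sulfur. C9-C4 rises to a double bond. The nitrogen-sulfur bond is drawn double on the left and single on the right.

What are the two molecules on the right? One is ethene, made of C4 and C9, each with two hydrogens. The other is the sulfenamide, in which N7 carries the former H9, the carbonyl carbon and S3. S3 has two neighbours in this molecule, N7 and the phenyl ring, and it bears no stereocentre mark as drawn.

The energies are electronic, in the gas phase; each reaction energy is taken between the separate, relaxed molecules of the two sides; one set of geometries, optimised at B3LYP-D3(BJ)/def2-SVP, serves both levels. The reaction energy of this step is -5.8 kcal/mol at B3LYP/def2-SVP, 1.0 kcal/mol at B3LYP-D3(BJ)/def2-SVP: the reaction energy shifts by +6.8 kcal/mol; the two levels give the reaction energy opposite signs. For this class (39 counted steps), shifts run from +5.8 kcal/mol to +9.8 kcal/mol in eight cases of ten, with a median of +6.6 kcal/mol; this step is among those counted and lies inside that span. With a further step of this class in hand, its reaction energy at B3LYP/def2-SVP plus 6.6 kcal/mol stands for the one at B3LYP-D3(BJ)/def2-SVP; 3.2 kcal/mol is the margin, that span's farthest reach from its median; what the margin covers is the shift's spread among the counted steps, not the error of either level. For this step the rule yields -5.8 kcal/mol plus 6.6 kcal/mol, that is 0.8 kcal/mol, against 1.0 kcal/mol at B3LYP-D3(BJ)/def2-SVP, 0.2 kcal/mol away, inside the margin.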